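`Br[C:4]#[N+:7][O-:3].CN(C)/[CH:8]=[CH:2]/C=O`

Five atoms carry all the change at the saddle point, and they form a ring there: O3, N7 and C4 from `[O-:3][N+:7]#[C:4]Br`, C2 and C8 from `CN(C)/[CH:8]=[CH:2]/C=O`. In the first molecule O3 bears the negative formal charge, N7 the positive one, and C4 holds the bromine. In the second, C8 carries the dimethylamino group and C2 the aldehyde group. Two bonds form. C4-C2 closes at the carbon next to the aldehyde, and O3-C8 closes at the carbon that bears the nitrogen. The triple bond C4-N7 drops to a double bond, and the double bond C2-C8 drops to a single bond. What comes out is `CN(C)[C@@H:8]1[O:3][N:7]=[C:4](Br)[C@H:2]1C=O`, drawn with bromine still on C4 and the two ring substituents on neighbouring carbons.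

For somebody planning this addition the question is plain: how high is the climb from the two free molecules to that saddle point, and how does the answer depend on the level that is named with it? A word on conventions comes before any energy: what follows is electronic energy at B3LYP-D3(BJ)/def2-SVP in the gas phase wherever nothing else is named, with each barrier counted from the separated molecules. The saddle point and the minima on both sides were optimised at that level, and every other level is a single point on those structures.

At the geometry's own level the calculation finds a barrier of 3.1 kcal/mol in electronic energy above the separated molecules at B3LYP-D3(BJ)/def2-SVP in the gas phase. The energy of the whole step comes out as a reaction energy of -38.3 kcal/mol in electronic energy between the separate, relaxed molecules of the two sides at B3LYP-D3(BJ)/def2-SVP in the gas phase.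

What does the next level make of the same structures? Here the step has a barrier of 6.6 kcal/mol in electronic energy above the separated molecules at M06-2X/6-31G(d)//B3LYP-D3(BJ)/def2-SVP in the gas phase. Set against the starting value, in electronic energy in the gas phase, the change from B3LYP-D3(BJ)/def2-SVP to M06-2X/6-31G(d)//B3LYP-D3(BJ)/def2-SVP raises the barrier, counted from the separated molecules, by 3.5 kcal/mol. For the ring closure as a whole this level returns a reaction energy of -52.1 kcal/mol in electronic energy between the separate, relaxed molecules of the two sides at M06-2X/6-31G(d)//B3LYP-D3(BJ)/def2-SVP in the gas phase.

The third level yields a barrier of 10.1 kcal/mol in electronic energy above the separated molecules at ωB97X-D/def2-TZVP//B3LYP-D3(BJ)/def2-SVP in the gas phase, and its result for the step as a whole is a reaction energy of -41.5 kcal/mol in electronic energy between the separate, relaxed molecules of the two sides at ωB97X-D/def2-TZVP//B3LYP-D3(BJ)/def2-SVP in the gas phase. As for the difference from the geometry's own level, in electronic energy in the gas phase, the change from B3LYP-D3(BJ)/def2-SVP to ωB97X-D/def2-TZVP//B3LYP-D3(BJ)/def2-SVP raises the barrier, counted from the separated molecules, by 7.0 kcal/mol.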